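`N#Cc1ccc(-c2ccc[c:3]([N:6]=[N+:2]=[N-:4])[n:7]2)cc1`

C3 of the pyridine ring carries the azide group through N6, and the ring nitrogen N7 is the direct neighbour of C3. The carbon on the other side of N7 carries a phenyl ring, and that phenyl ring has a cyano group at its para position. The azide chain runs from N6 through N2 to N4; as drawn, N2 holds a formal positive charge and N4 a formal negative charge. The step as drawn is `N#Cc1ccc(-c2ccc[c:3]([N:6]=[N+:2]=[N-:4])[n:7]2)cc1>>N#Cc1ccc(-c2ccc[c:3]3[n:6][n:2][n:4][n:7]23)cc1`.

As drawn, from left to right, this step is an azide-tetrazole ring closure.

On the right-hand side the formal charges are gone, and a five-membered ring of four nitrogens and one carbon shares a carbon-nitrogen edge with the six-membered ring. The cyano group and the phenyl ring are the same on both sides.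

One new bond, N7-N4, forms between the ring nitrogen and the negative end of the chain. The calculation counts C3-N6 and N2-N4 among the bonds that change as well; both stay as links in the new ring, and no bond breaks as drawn.

Following the path takes an energy scale and a measure of bonding. The level is B3LYP-D3(BJ)/def2-SVP in the gas phase and the energies are given in electronic energy, unless something else is named; a barrier is counted from the minimum at the reactant end of the path. By bond order is meant the Wiberg bond order in the IAO basis.

The pair to watch is N7 and N4. 26% into the stretch of the path in which the bonds change, the electronic energy at B3LYP-D3(BJ)/def2-SVP in the gas phase stands at 19.1 kcal/mol above the minimum at the reactant end of the path; N7-N4 is 2.21 Å long (bond order 0.23).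

Where on this stretch does the transition state lie? The transition state lies at 50% of the stretch of the path in which the bonds change.

How high does the path climb to reach it? That climb is a barrier of 21.3 kcal/mol in electronic energy above the minimum at the reactant end of the path at B3LYP-D3(BJ)/def2-SVP in the gas phase. Beside it stands a barrier of 20.2 kcal/mol in electronic energy above the minimum at the reactant end of the path at ωB97M-V/def2-TZVP//B3LYP-D3(BJ)/def2-SVP in the gas phase.

And how far have the bond changes come at that transition state? Judged by how far the bond changes have come, the transition state is early.

In how many stages does the path run? The path runs in one stage.

At which point of the stretch does N7-N4 pass the middle of its change? N7-N4 reaches half of its change at 60% of the stretch of the path in which the bonds change.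

The same pair, N7 and N4, comes up again past the saddle point. 76% into the stretch of the path in which the bonds change, the electronic energy at B3LYP-D3(BJ)/def2-SVP in the gas phase stands at 17.0 kcal/mol above the minimum at the reactant end of the path; N7-N4 is 1.67 Å long (bond order 0.83). The point at 76% of that stretch is not the path's end: its energy stands 12.9 kcal/mol above the minimum at the product end of the path. The step has a 4.1 kcal/mol reaction energy in electronic energy between the minima at the two ends of the path at B3LYP-D3(BJ)/def2-SVP in the gas phase.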